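Let us put the two molecules side by side on the board and begin where the forecaster began. Its first thought was that the hydrogen would have to cross a cramped cyclic arrangement. The forecaster reasoned that the orbitals of the bond being given up and of the bond being made would overlap poorly there. It reasoned that the bond to hydrogen on a trigonal carbon should be a strong one to give up. The forecaster argued that the amino group would deactivate the carbonyl carbon toward attack, and that the nitrogen lone pair would resist the change of that carbon to a tetrahedral centre. The imine nitrogen was expected to give no help, since the forecaster pictured it outside the ring. From all this the forecaster expected a very costly step. On the balance of bonds traded, the forecaster judged the exchange to be roughly even, so the saddle point should sit in the middle of the path. It pictured the new carbon-carbon contact as well stretched beyond a single bond, and it expected the migrating hydrogen to be roughly midway.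

Now we read the drawing for ourselves. To fix the names, partner A is `[H]/N=[CH:5]/C`, which bears C5 and H5, and partner B is `C[C:1](N)=[O:7]`, which bears C1 and O7. The whole change is `[H]/N=[CH:5]/C.C[C:1](N)=[O:7]>>[H]/N=[C:5](/C)[C:1](C)(N)[OH:7]`. C1-C5 forms and O7-H5 forms, while C5-H5 breaks. C1-O7 drops to a single bond. The reacting atoms C1, C5, H5 and O7 form a ring of four atoms at the transition state, and the path runs in one stage.

We start with the geometry of the heavy atoms. The optimised saddle point has a C1-C5 distance of 2.39 Å at the transition state, against a C1-C5 distance of 1.55 Å at the product end of the path. The blind forecast of 2.05 Å for C1-C5 at the transition state is 0.34 Å shorter than the calculated value.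

Next we look at the hydrogen that leaves C5. It sets out from a C5-H5 distance of 1.11 Å at the reactant end of the path, and the saddle point shows a C5-H5 distance of 1.58 Å at the transition state. On that length, the forecast of 1.40 Å for C5-H5 is 0.18 Å shorter than the calculated value. On the oxygen side we find an O7-H5 distance of 1.13 Å. What moves at the top of the path is the next question for us. The calculation finds a single imaginary frequency of 1976i cm-1. Within that mode, C5-H5 makes up 58% of the stretching of the three forming and breaking bonds in the imaginary mode, and O7-H5 makes up 42% of the stretching of the three forming and breaking bonds in the imaginary mode.

How far has each bond come? One convention is needed here: by bond order is meant the Wiberg bond order in the IAO basis, by charge the IAO charge, at B3LYP-D3(BJ)/def2-SVP. Bond by bond, C1-C5 has covered 22% of the way to its product bond order at the transition state, O7-H5 has covered 55% of the way to its product bond order, and C5-H5 has covered 68% of the way to its product bond order. The carbonyl bond is left with a C1-O7 bond order of 1.17. Across the set, the three forming and breaking bonds have made 48% of their change in bond order on average. As to where on the path the saddle point lies, the blind forecast that the transition state would be central holds: the saddle point is central.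

That leaves the energy, and again we need a convention: the level is ωB97M-V/def2-TZVP//B3LYP-D3(BJ)/def2-SVP in the gas phase and the energies are given in electronic energy, unless something else is named; a barrier is counted from the complex of the two partners. Between the two ends of the path we get a reaction energy in electronic energy between the minima at the two ends of the path at ωB97M-V/def2-TZVP//B3LYP-D3(BJ)/def2-SVP in the gas phase that comes to 12.3 kcal/mol. For the height of the climb, the barrier in electronic energy above the complex of the two partners in the gas phase, always with the saddle point and the minima on both sides as optimised at B3LYP-D3(BJ)/def2-SVP, comes to 82.5 kcal/mol at B3LYP-D3(BJ)/def2-SVP, 81.5 kcal/mol at M06-2X/def2-TZVP and 81.7 kcal/mol at ωB97M-V/def2-TZVP. The blind forecast of 50.0 kcal/mol for the barrier in electronic energy above the complex of the two partners at ωB97M-V/def2-TZVP//B3LYP-D3(BJ)/def2-SVP in the gas phase lies 31.7 kcal/mol under the calculated value.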